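Which number do I quote as the barrier of this step, when one saddle point can carry several?

Let us begin with the drawing, `F[B-:5](F)([CH2:1][CH:6]=[CH2:4])[N+:2](Cc1ccc(Br)cc1)=[CH2:9]>>F[B:5](F)[N:2](Cc1ccc(Br)cc1)[CH2:9][CH2:4][CH:6]=[CH2:1]`. On the left, B5 carries two fluorines and a formal negative charge, and it is joined to N2 and to the allyl group through C1. That allyl group runs from C1 over C6 to its far end, C4. N2 carries a formal positive charge, a benzyl group with bromine on its ring, and a double bond to the methylene carbon C9.

As drawn, from left to right, this step is a transfer of the allyl group from boron to the imine carbon within the adduct of an allylborane with an imine, over a ring of six, giving an aminoborane.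

Across the arrow, C4-C9 is a new bond and C1-B5 is lost. C6-C1 rises to a double bond, C4-C6 drops to a single bond, and N2-C9 drops to a single bond. The reacting atoms form a ring of six atoms, and its shape at the saddle point is a chair.

So what is open? How high is that saddle point? How does its height move with the kind of energy, and with the level of theory? Where does the step end?

Any answer needs a convention, and ours is this: the setting, unless another is named: electronic energy, ωB97M-V/def2-TZVP//B3LYP-D3(BJ)/def2-SVP, the gas phase, with a barrier measured from the reactant at its lowest located minimum. In that setting the step has a barrier of 9.3 kcal/mol above the reactant at its lowest located minimum, in electronic energy at ωB97M-V/def2-TZVP//B3LYP-D3(BJ)/def2-SVP in the gas phase.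

Now change the kind of energy. Zero-point energy is the vibrational energy that a molecule keeps even in its lowest vibrational state. With that term included, the step has a barrier of 9.9 kcal/mol above the reactant at its lowest located minimum, in electronic energy with zero-point energy at ωB97M-V/def2-TZVP//B3LYP-D3(BJ)/def2-SVP in the gas phase. Enthalpy is the next kind, and the step then has a barrier of 9.0 kcal/mol above the reactant at its lowest located minimum, in enthalpy at ωB97M-V/def2-TZVP//B3LYP-D3(BJ)/def2-SVP in the gas phase. Free energy comes after it, where the calculation arrives at a barrier of 11.2 kcal/mol above the reactant at its lowest located minimum, in free energy (harmonic, 1 atm) at ωB97M-V/def2-TZVP//B3LYP-D3(BJ)/def2-SVP in the gas phase. For comparison, at B3LYP-D3(BJ)/def2-SVP in the gas phase, free energy (harmonic, 1 atm) in place of electronic energy raises the barrier, counted from the reactant at its lowest located minimum, by 1.9 kcal/mol. Changing the standard state brings a barrier of 11.2 kcal/mol above the reactant at its lowest located minimum, in free energy (harmonic, 1 M) at ωB97M-V/def2-TZVP//B3LYP-D3(BJ)/def2-SVP in the gas phase. A different treatment of the low modes yields a barrier of 10.8 kcal/mol above the reactant at its lowest located minimum, in free energy (low modes after Grimme, 1 atm) at ωB97M-V/def2-TZVP//B3LYP-D3(BJ)/def2-SVP in the gas phase. For comparison again, at B3LYP-D3(BJ)/def2-SVP in the gas phase, free energy (low modes after Grimme, 1 atm) in place of electronic energy raises the barrier, counted from the reactant at its lowest located minimum, by 1.5 kcal/mol. That treatment, with the other standard state, yields a barrier of 10.8 kcal/mol above the reactant at its lowest located minimum, in free energy (low modes after Grimme, 1 M) at ωB97M-V/def2-TZVP//B3LYP-D3(BJ)/def2-SVP in the gas phase.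

What about the level of theory? Let us return to electronic energy and keep the structures fixed: one set of structures, the saddle point and the minima on both sides as optimised at B3LYP-D3(BJ)/def2-SVP, gives a barrier in electronic energy above the reactant at its lowest located minimum in the gas phase of 5.6 kcal/mol at B3LYP-D3(BJ)/def2-SVP, 6.5 kcal/mol at M06-2X/6-31G(d), 3.7 kcal/mol at PBE0-D3(BJ)/def2-SVP, 8.6 kcal/mol at ωB97X-D/def2-TZVP and 9.3 kcal/mol at ωB97M-V/def2-TZVP.

Each of these can also be set against the level of the geometries. First, set against B3LYP-D3(BJ)/def2-SVP, M06-2X/6-31G(d)//B3LYP-D3(BJ)/def2-SVP moves the barrier, counted from the reactant at its lowest located minimum, by 0.9 kcal/mol: the two values count as about the same; both barriers are in electronic energy in the gas phase. Next, set against B3LYP-D3(BJ)/def2-SVP, PBE0-D3(BJ)/def2-SVP//B3LYP-D3(BJ)/def2-SVP lowers the barrier, counted from the reactant at its lowest located minimum, by 1.9 kcal/mol; both barriers are in electronic energy in the gas phase. Then, set against B3LYP-D3(BJ)/def2-SVP, ωB97X-D/def2-TZVP//B3LYP-D3(BJ)/def2-SVP raises the barrier, counted from the reactant at its lowest located minimum, by 3.0 kcal/mol; both barriers are in electronic energy in the gas phase.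

Where does the step lead? The step closes with a reaction energy that comes to -24.8 kcal/mol between the minima at the two ends of the path, in electronic energy at B3LYP-D3(BJ)/def2-SVP in the gas phase. The step shows a reaction energy that comes to -25.4 kcal/mol between the minima at the two ends of the path, in electronic energy at ωB97M-V/def2-TZVP//B3LYP-D3(BJ)/def2-SVP in the gas phase.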